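`CC[C:6]#[N+:4][CH2-:5].FC(F)(F)[C:2]1=[CH:9]CCC1>>CC[C:6]1=[N:4][CH2:5][C@H:9]2CCC[C@@:2]12C(F)(F)F`

`CC[C:6]#[N+:4][CH2-:5].FC(F)[C:2]1=[CH:9]CCC1>>CC[C:6]1=[N:4][CH2:5][C@H:9]2CCC[C@@:2]12C(F)F`

The pair shown is made of two reactions of a single class: each time, from left to right as drawn, a 1,3-dipolar cycloaddition of a nitrile ylide to an alkene.

The trifluoromethyl member and the difluoromethyl member part at one position: the group on C2 of the alkene, where a fluorine of the trifluoromethyl group stands as a hydrogen in the difluoromethyl group. The left-hand side of each member holds two molecules. One is the nitrile ylide, in which an ethyl group stands on C6, C6 is triply bonded to N4, and N4 carries the methylene end C5, with a formal positive charge on N4 and a formal negative charge on C5. The other is a cyclopentene with its double bond between C2 and C9. The right-hand side of each member is a single uncharged molecule of two fused five-membered rings, one all carbon and one holding a nitrogen atom. Two bonds are new on that side, C6-C2 and C5-C9, and they close the ring through C2, C6, N4, C5 and C9. No bond between labelled atoms is gone: C2-C9 drops to a single bond, and the triple bond of the ylide is a double bond in the new ring. On the left-hand side the varied group stands directly on C2, an atom of the double bond; on the right-hand side it stands on C2 as a ring-fusion carbon, bonded to C6, C9 and a ring methylene.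

Either member's reaction energy is a difference between the separate, relaxed molecules of the two sides: right-hand side less left-hand side; reaction energies are ranked with their signs, the more negative being the lower, and not ranked at 1.0 kcal/mol or less apart; the reaction energies compared are electronic ones, for the gas phase; at neither level is a structure relaxed again: reactants and products stand as optimised at B3LYP-D3(BJ)/def2-SVP.

At M06-2X/def2-TZVP, -76.5 kcal/mol is computed as the reaction energy of the trifluoromethyl member, -75.4 kcal/mol as that of the difluoromethyl member; the trifluoromethyl member's reaction energy is the lower of the two, by 1.1 kcal/mol.

At ωB97M-V/def2-TZVP the reaction energy of the trifluoromethyl member is -80.7 kcal/mol and that of the difluoromethyl member -79.6 kcal/mol; the two differ by 1.1 kcal/mol, with the trifluoromethyl member the lower.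

The difference, the difluoromethyl member's reaction energy less the trifluoromethyl member's, is what a formal exchange would cost or give: the difluoromethyl member's reaction forwards together with the trifluoromethyl member's backwards.

From M06-2X/def2-TZVP to ωB97M-V/def2-TZVP, -4.2 kcal/mol is the shift of the trifluoromethyl member's reaction energy and -4.2 kcal/mol that of the difluoromethyl member's: the difference stays at +1.1 kcal/mol, the same to the tenth.

For this class the count runs over 328 pairs, which draw on 315 reactions: a reaction energy shifts by 3.7 kcal/mol in the median, a difference by 0.2 kcal/mol (sizes only); eight in ten differences change by 0.4 kcal/mol at most; for the 211 pairs that can be ranked at M06-2X/def2-TZVP, the ranking at ωB97M-V/def2-TZVP is the same in 201, reversed in none and too close to call in 10; this pair was itself counted for the class.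

For one more pair from the class, take the difference as it stands at M06-2X/def2-TZVP and use that value at ωB97M-V/def2-TZVP: eight pairs out of ten stay within 0.4 kcal/mol; in 201 of the 211 ranked pairs the lower member stays the same; single reaction energies are shifted at least twice as much, 3.7 kcal/mol against 0.2 kcal/mol in the median; whether either level is right in itself, these counts do not say.

The rule holds exactly here: the difference is the same to the tenth at both settings; the trifluoromethyl member stays the lower member, at M06-2X/def2-TZVP and at ωB97M-V/def2-TZVP.

How often such an estimate holds was counted on some computed cases of the class; for further cases it may hold less often.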